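Exam question: trace the step `Cc1cc[nH:2][c:1](=[O:4])n1.[OH2:7]>>Cc1cc[n:2][c:1]([OH:4])n1.[OH2:7]` from the reactant end to the product end, bond by bond.

Answer: begin with the structures as drawn. The ring of `Cc1cc[nH:2][c:1](=[O:4])n1` has six atoms, four carbons and two nitrogens. N2 carries H2, and its ring neighbour C1 carries O4 through a double bond. C1 is also bonded to the second ring nitrogen, which carries no hydrogen, and a methyl group stands on the ring carbon next to that bare nitrogen. The other reactant, `[OH2:7]`, is a water molecule: O7 holds H7 and one other hydrogen. On the right-hand side, `Cc1cc[n:2][c:1]([OH:4])n1` has the former H7 on O4 and no hydrogen on N2, and `[OH2:7]` is again a water molecule, with the former H2 on O7. H2-O7 and O4-H7 form; H2-N2 and O7-H7 break. C1-O4 drops to a single bond. H2 passes to the water oxygen O7, and O7 hands H7 on to O4. O7 enters with H7 and leaves with H2. The ring keeps its six atoms and its methyl group, and no bond between two carbons stands among those drawn as forming or breaking.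

The step drawn here, read from left to right, is a tautomerisation by a 1,3-proton shift over one relay molecule.

What the drawing leaves open is where on the path the transition state lies, how high it stands, and how the four bonds move relative to one another. For all that comes now, unless something else is named, an energy here is an electronic energy at B3LYP-D3(BJ)/ma-def2-SVP (with p functions on hydrogen) in a conductor-like polarizable continuum model of water and a barrier is counted from the complex of the two partners; the geometries were optimised in that medium too. For the bonds, bond orders are Wiberg bond orders in the IAO basis and charges are IAO charges.

The atoms to watch are H2 and H7: at 4% of the stretch of the path in which the bonds change, the electronic energy at B3LYP-D3(BJ)/ma-def2-SVP (with p functions on hydrogen) in a conductor-like polarizable continuum model of water is 1.6 kcal/mol above the complex of the two partners, with H2-O7 at 1.74 Å (bond order 0.10), O4-H7 at 1.67 Å (0.14), H2-N2 at 1.04 Å (0.78), O7-H7 at 0.99 Å (0.74).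

Where does the transition state lie? The transition state lies at 54% of the stretch of the path in which the bonds change. The climb to this saddle point comes out as a barrier of 16.0 kcal/mol above the complex of the two partners, in electronic energy at B3LYP-D3(BJ)/ma-def2-SVP (with p functions on hydrogen) in a conductor-like polarizable continuum model of water. Next to it stands a barrier of 17.0 kcal/mol above the complex of the two partners, in electronic energy at ωB97M-V/def2-TZVP//B3LYP-D3(BJ)/ma-def2-SVP (with p functions on hydrogen) in a conductor-like polarizable continuum model of water.

How far have the four bonds come in bond order at the transition state? The four forming and breaking bonds have made 52% of their change in bond order at the transition state, on average: by that measure (under 40% early, over 60% late) it is central; where it lies on the way, in per cent of the stretch, is another measure.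

Do the bonds change together or one after the other? Along the path O4-H7 and H2-O7 change together, and along the path O7-H7 and H2-N2 change together. Along the path the bonds change in one stage. Which of the two new bonds has come further at the transition state, O4-H7 or H2-O7? At the transition state, O4-H7 and H2-O7 are about equally far along.

Next come N2 and O7, the atoms that part with H2 and H7: at 74% of the stretch of the path in which the bonds change, the electronic energy at B3LYP-D3(BJ)/ma-def2-SVP (with p functions on hydrogen) in a conductor-like polarizable continuum model of water is 9.2 kcal/mol above the complex of the two partners, with H2-O7 at 1.01 Å (bond order 0.66), O4-H7 at 1.02 Å (0.65), H2-N2 at 1.57 Å (0.21), O7-H7 at 1.49 Å (0.21).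

The point at 74% of that stretch is not the path's end: its energy stands 3.9 kcal/mol above the minimum at the product end of the path. The step carries a 5.3 kcal/mol reaction energy between the minima at the two ends of the path, in electronic energy at B3LYP-D3(BJ)/ma-def2-SVP (with p functions on hydrogen) in a conductor-like polarizable continuum model of water.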